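Look at the two molecules as they are drawn before you think about any energy. The first is `[H]/[N:4]=[CH:6]\C`: a carbon-nitrogen double bond, C6-N4, with a methyl group and a hydrogen on C6 and one hydrogen on N4. The second is `N[CH:5]([OH:3])[CH3:2]`: its carbon C5 bears an amino group, the hydroxyl group with O3, and the methyl group whose carbon is C2 and whose hydrogen H2 takes part.

What has to happen to reach `C=CN` and `CC(N)O`? Read it off the whole equation, `[H]/[N:4]=[CH:6]\C.N[CH:5]([OH:3])[CH3:2]>>N[CH:5]=[CH2:2].C[CH:6]([NH2:4])[OH:3]`. The bond C2-H2 breaks, and so the hydrogen leaves the methyl group. The bond C5-O3 breaks, and so the hydroxyl group leaves its carbon. Between the two emptied carbons, C5-C2 rises to a double bond. On the other molecule H2-N4 forms and O3-C6 forms, while C6-N4 drops to a single bond. You see that the second molecule hands the parts of a water molecule across to the first, and that one of the products has the same drawn structure as one of the reactants.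

How are the reacting atoms arranged at the saddle point? They form a ring of six atoms: C2, H2, N4, C6, O3 and C5.

The saddle point and the minima on both sides were optimised at B3LYP-D3(BJ)/def2-SVP, and every other level is a single point on those geometries. Two questions are open. How high is the barrier at the geometry's own level? And what does each of the other levels make of it?

One convention before any energy: energies are given in electronic energy at B3LYP-D3(BJ)/def2-SVP in the gas phase, unless something else is named, and a barrier is counted from the separated molecules.

Now the barriers, level by level: on the geometries optimised at B3LYP-D3(BJ)/def2-SVP, the saddle point's and those of the minima on both sides, the barrier in electronic energy above the separated molecules in the gas phase comes to 47.0 kcal/mol at B3LYP-D3(BJ)/def2-SVP, 52.0 kcal/mol at B3LYP/def2-SVP, 59.0 kcal/mol at M06-2X/def2-TZVP and 56.8 kcal/mol at ωB97M-V/def2-TZVP.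

Next, the energy of the reaction itself. The geometry's own level gives a 1.7 kcal/mol reaction energy in electronic energy between the separate, relaxed molecules of the two sides at B3LYP-D3(BJ)/def2-SVP in the gas phase. With the dispersion term left out you find a 1.7 kcal/mol reaction energy in electronic energy between the separate, relaxed molecules of the two sides at B3LYP/def2-SVP//B3LYP-D3(BJ)/def2-SVP in the gas phase. The third level yields a 1.5 kcal/mol reaction energy in electronic energy between the separate, relaxed molecules of the two sides at M06-2X/def2-TZVP//B3LYP-D3(BJ)/def2-SVP in the gas phase. The fourth yields a 2.3 kcal/mol reaction energy in electronic energy between the separate, relaxed molecules of the two sides at ωB97M-V/def2-TZVP//B3LYP-D3(BJ)/def2-SVP in the gas phase.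

How far does each barrier stand from the one at the geometry's own level? Take the levels in the same order. To begin, going from B3LYP-D3(BJ)/def2-SVP to B3LYP/def2-SVP//B3LYP-D3(BJ)/def2-SVP, in electronic energy in the gas phase, raises the barrier, counted from the separated molecules, by 5.1 kcal/mol. Then going from B3LYP-D3(BJ)/def2-SVP to M06-2X/def2-TZVP//B3LYP-D3(BJ)/def2-SVP, in electronic energy in the gas phase, raises the barrier, counted from the separated molecules, by 12.0 kcal/mol. Finally, going from B3LYP-D3(BJ)/def2-SVP to ωB97M-V/def2-TZVP//B3LYP-D3(BJ)/def2-SVP, in electronic energy in the gas phase, raises the barrier, counted from the separated molecules, by 9.9 kcal/mol.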